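`C=[CH:6][CH2:4][C:2](=[O:1])[N:7](C)C`

In the starting amide, N7 bears two methyl groups and the carbonyl carbon C2, C2 also bears the doubly bonded oxygen O1, and the methylene carbon C4 stands between C2 and the vinyl carbon C6, whose double bond runs out to a terminal methylene: `C=[CH:6][CH2:4][C:2](=[O:1])[N:7](C)C>>[O:1]=[C:2]=[CH2:4].C=[CH:6][N:7](C)C`. The steps of one class all share one pattern of changing bonds between the same elements; in this step a carbon-nitrogen bond forms, a carbon-carbon bond breaks, a carbon-nitrogen bond breaks and a carbon-carbon single bond becomes a double bond; the members are steps that start from one molecule, taken from two public data sets and computed anew. Membership goes by the changing bonds and by which of them share an atom, not by what else the molecule bears; the largest member has 10 non-hydrogen atoms.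

The reactant is one open chain with the amide at one end and the alkene at the other. C2 carries no hydrogen, C4 carries two and C6 carries one. Two bonds of the chain break: the amide bond N7-C2 and the carbon-carbon bond C4-C6. N7-C6 forms as a new bond, joining the dimethylamino nitrogen to the vinyl carbon. C4-C2 rises to a double bond. At the saddle point N7, C2, C4 and C6 form a four-membered ring, with O1 outside that ring. Two molecules come out of the step. One is the ketene `[CH2:4]=[C:2]=[O:1]`, in which C2 now bears only O1 and C4. The other is the enamine `C=[CH:6][N:7](C)C`, in which the alkene carbon C6 now bears N7.

Gas phase, electronic energies, barriers from the minimum at the reactant end of the path; the geometries come from B3LYP-D3(BJ)/def2-SVP. Between M06-2X/def2-TZVP and ωB97M-V/def2-TZVP this step's barrier moves by +0.2 kcal/mol: from 87.1 kcal/mol to 87.3 kcal/mol. For that change the class's median is +0.1 kcal/mol over 419 steps computed alike; eight of ten lie between -1.2 kcal/mol and +1.2 kcal/mol; this step lies inside that span. The class's median move is small, +0.1 kcal/mol, so it is the allowance that counts; for a next step of this class computed alike, add the class's median to its barrier at M06-2X/def2-TZVP and allow 1.3 kcal/mol either way for the barrier at ωB97M-V/def2-TZVP: in the class itself that held for eight of ten or more of the steps. This step's own barriers, 87.1 kcal/mol at M06-2X/def2-TZVP and 87.3 kcal/mol at ωB97M-V/def2-TZVP, differ by 0.2 kcal/mol; adding the median gives 87.2 kcal/mol and leaves 0.1 kcal/mol: within the allowance. This step is one of the 419 steps counted.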